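`C[N+:1](C)([O-:8])[CH2:6][CH:9]1CCCC1`

You have three bonds to follow, H9-O8, H9-C9 and C6-N1, in this reaction: `C[N+:1](C)([O-:8])[CH2:6][CH:9]1CCCC1>>C[N:1](C)[OH:8].C1CC[C:9](=[CH2:6])C1`. The step drawn here, read from left to right, is a Cope elimination. What stands on the left? An amine oxide, `C[N+:1](C)([O-:8])[CH2:6][CH:9]1CCCC1`, with a formal plus charge on N1 and a formal minus charge on O8. N1 carries two methyl groups, O8 and the methylene carbon C6. C6 links N1 to C9, one of the five carbons of a saturated ring, and C9 bears H9. Which bonds break? H9-C9 breaks and C6-N1 breaks. Which are new? H9-O8 forms, and C9-C6 rises to a double bond. What do you get on the right? Two neutral molecules. In the hydroxylamine `C[N:1](C)[OH:8]`, O8 now bears the former H9 and N1 carries no formal charge. In the alkene `[CH2:6]=[C:9]1CCCC1`, C9 bears the methylene end C6 through that double bond, and C9 has no hydrogen left. Barriers from the reactant at its lowest located minimum, in electronic energy, in the gas phase, on geometries optimised at B3LYP-D3(BJ)/def2-SVP. This step's barrier reads 29.5 kcal/mol at M06-2X/def2-TZVP and 28.5 kcal/mol at ωB97M-V/def2-TZVP, a move by -1.0 kcal/mol. Eight of ten of the 58 steps of its class computed alike show a move between -1.0 kcal/mol and 0.0 kcal/mol, with a median of -0.7 kcal/mol: this step lies at the lower edge of that span. For a next step of this class computed alike, add the class's median to its barrier at M06-2X/def2-TZVP and allow 0.7 kcal/mol either way for the barrier at ωB97M-V/def2-TZVP: it held in eight of ten or more of these steps. With nothing added this step's barriers at M06-2X/def2-TZVP and at ωB97M-V/def2-TZVP lie 1.0 kcal/mol apart; the class's median added gives a sum of 28.8 kcal/mol, 0.3 kcal/mol away: within the allowance. The 58 steps counted include this step.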